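`C[S@:4](=[O:9])[CH2:6]/[CH:1]=[CH:2]/C1CCC1>>C[S:4][O:9][C@@H:2](C1CCC1)[CH:1]=[CH2:6]`

`C[S@:4](=[O:9])[CH2:6]/[CH:1]=[CH:2]/C1CC1>>C[S:4][O:9][C@@H:2](C1CC1)[CH:1]=[CH2:6]`

Taken from left to right as drawn, each of the two reactions is a [2,3]-sigmatropic rearrangement of an allylic sulfoxide or selenoxide (the Mislow-Evans type).

The single change between the two structures is the size of one carbon ring: four-membered in the cyclobutyl member, three-membered in the cyclopropyl member. On the left-hand side of each reaction stands the sulfoxide: S4 carries a methyl group, O9 and C6, and C6 is bonded to C1 of the C2-C1 double bond. S4 is the stereocentre here. On the right-hand side, O9 links S4 to C2, S4 keeps its methyl group, and C6 is the methylene end of a terminal alkene. C2 is now the stereocentre. The changes in the bonds are the same in both members. The right-hand side has a new C2-O9 bond, and the C6-S4 bond is gone. C2-C1 drops to a single bond, and C1-C6 rises to a double bond. S4-O9, drawn double on the left-hand side, drops to a single bond. The ring stands directly on C2, an atom whose bonds change, on both sides of each reaction: on the left-hand side on one end of the alkene, on the right-hand side on the carbon that carries O9.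

Lower means further towards the negative; at 1.0 kcal/mol or less apart, two reaction energies are too close to call; right-hand side less left-hand side, taken between the reactant and the product, each at its lowest located minimum: that is either member's reaction energy; only the level changes; the reaction energies stay electronic and in the gas phase; structures are not part of the comparison: reactants and products are those optimised at B3LYP-D3(BJ)/def2-SVP for both levels.

The cyclobutyl member's reaction energy at M06-2X/def2-TZVP amounts to -1.8 kcal/mol, the cyclopropyl member's to 1.0 kcal/mol; the two differ by 2.8 kcal/mol, with the cyclobutyl member the lower.

The reaction energies at ωB97M-V/def2-TZVP are -0.3 kcal/mol (the cyclobutyl member) and 2.1 kcal/mol (the cyclopropyl member): the cyclobutyl member is lower in reaction energy by 2.4 kcal/mol.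

Subtracting the cyclobutyl member's reaction energy from the cyclopropyl member's gives the energy of a formal exchange: the cyclopropyl member's reaction forwards, the cyclobutyl member's backwards.

As the level changes, the cyclobutyl member's reaction energy shifts by +1.5 kcal/mol, the cyclopropyl member's by +1.1 kcal/mol; the difference between the two changes by 0.4 kcal/mol, from +2.8 kcal/mol to +2.4 kcal/mol.

For 155 counted pairs from 130 reactions of the class, this change of level shifts a reaction energy by 1.7 kcal/mol and the difference within a pair by 0.3 kcal/mol, median sizes; in eight pairs out of ten the difference changes by at most 0.5 kcal/mol; a lower member is named at M06-2X/def2-TZVP in 96 pairs; at ωB97M-V/def2-TZVP that member stays lower in 83, gives way in none, and the call is too close in 13; this pair is one of the pairs counted for the class.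

For a pair of the class that was not counted, the difference at ωB97M-V/def2-TZVP can be put equal to the one at M06-2X/def2-TZVP, a rule that is off by 0.5 kcal/mol or less eight times out of ten; of the 96 ranked pairs the ranking survives in 83; for a single reaction energy the median shift is 1.7 kcal/mol: at least twice a difference's 0.3 kcal/mol; the counts compare one setting with the other and give no verdict on either level.

For this pair the rule is off by 0.4 kcal/mol, a miss within the 0.5 kcal/mol that covers eight pairs in ten; the cyclobutyl member stays the lower member, at M06-2X/def2-TZVP and at ωB97M-V/def2-TZVP.

How often such an estimate holds was counted on some computed cases of the class; for further cases it may hold less often.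

By experiment, the equilibrium between an allylic sulfoxide and its sulfenate usually lies on the side of the sulfoxide.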